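`CC[C@]1(C)C[C@@H:6]2[C:1](=O)[O:9][C@H:3]1[CH:2]=[CH:4]2`

Start with what the drawing gives you. C3 carries the ring oxygen O9 and sits next to the quaternary carbon that bears the ethyl group and the methyl group. C6 carries the carbonyl carbon C1, and C1 is joined to O9, so a lactone bridge spans C3 and C6. C2 and C4 share the ring double bond, with C2 attached to C3 and C4 attached to C6. A methylene group links C6 to the quaternary carbon, which closes a ring of six carbons.

Here is the step as drawn: `CC[C@]1(C)C[C@@H:6]2[C:1](=O)[O:9][C@H:3]1[CH:2]=[CH:4]2>>O=[C:1]=[O:9].CC[C@]1(C)C[CH:6]=[CH:4][CH:2]=[CH:3]1`.

As drawn, from left to right, this step is a retro-Diels-Alder loss of carbon dioxide from the bicyclic adduct of a 2-pyrone and an alkene.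

Set the two sides against each other and you can read off the changes. C6-C1 breaks and C3-O9 breaks. C2-C4 drops to a single bond, while C6-C4 and C2-C3 each rise to a double bond. O9-C1 rises to a double bond too.

What would you forecast from these structures alone? One would expect a single concerted fragmentation, with one transition state and no intermediate. The forecaster reasoned that C3-O9 should run ahead of C6-C1 because the electronegative O9 and the allylic position of C3 would favour early lengthening. C6-C1 would have to wait until C1 could rehybridize. The forecaster argued that losing so stable a small molecule would make the step strongly exothermic. It concluded that the transition state should be early and resemble the reactant. It guessed a value for the barrier as well.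

Now walk along the path. Unless something else is named, barriers are counted from the minimum at the reactant end of the path and given in electronic energy, in the gas phase, at B3LYP-D3(BJ)/def2-SVP. By bond order is meant the Wiberg bond order in the IAO basis.

Keep your eye on C6-C1 and C3-O9: once 2% of the stretch of the path in which the bonds change lies behind, the electronic energy at B3LYP-D3(BJ)/def2-SVP in the gas phase has come to 9.0 kcal/mol above the minimum at the reactant end of the path; C6-C1 measures 1.52 Å (bond order 0.92), C3-O9 measures 1.63 Å (0.81).

Where does the transition state lie? The transition state lies at 53% of the stretch of the path in which the bonds change. The blind forecast that the transition state would be early does not hold: judged by how far the bond changes have come at the transition state, 54% on average (under 40% early, over 60% late), the transition state is central; the per cent of the stretch says where it lies on the way, which is another measure.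

How high does it stand? The calculation gives a 39.2 kcal/mol barrier at ωB97M-V/def2-TZVP//B3LYP-D3(BJ)/def2-SVP in the gas phase, in electronic energy, above the minimum at the reactant end of the path. Beside that figure stands a 32.2 kcal/mol barrier at B3LYP-D3(BJ)/def2-SVP in the gas phase, in electronic energy, above the minimum at the reactant end of the path. The blind forecast of 32.0 kcal/mol for the barrier in electronic energy above the minimum at the reactant end of the path at B3LYP-D3(BJ)/def2-SVP in the gas phase was 0.2 kcal/mol too low, which counts as a hit.

Do C3-O9 and C6-C1 change together or one after the other? C3-O9 reaches half of its change at 39% of the stretch of the path in which the bonds change, while C6-C1 reaches half of its change at 60% of that stretch. As for the sequence, the blind forecast that C3-O9 would change before C6-C1 along the path holds: along the path C3-O9 changes before C6-C1. At the transition state, C6-C1 is less advanced than C3-O9.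

How many stages does the path run in? The blind forecast that the path would run in one stage holds: the path runs in one stage.

Look once more at C6-C1 and C3-O9: once 96% of the stretch of the path in which the bonds change lies behind, the electronic energy at B3LYP-D3(BJ)/def2-SVP in the gas phase has come to 13.7 kcal/mol above the minimum at the reactant end of the path; C6-C1 measures 2.35 Å (bond order 0.09), C3-O9 measures 2.48 Å (0.02).

At 96% of that stretch the path is not yet at its end: the energy there lies 21.4 kcal/mol above the minimum at the product end of the path. For the step overall, the calculation gives a reaction energy of -7.7 kcal/mol at B3LYP-D3(BJ)/def2-SVP in the gas phase, in electronic energy, between the minima at the two ends of the path.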